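Let us start with what is drawn on the board. The diene `[CH2:3]=[CH:2]/[CH:9]=[CH:4]/Br` carries a bromine on C4, one end of its four-carbon chain, while the other end, C3, is a plain methylene. The dienophile `[CH2:6]=[CH:5]C=O` has an aldehyde group on C5, and C6 is its methylene end. Two bonds form, C3-C5 and C4-C6, so a six-membered ring closes, and we get `O=C[C@H:5]1[CH2:3][CH:2]=[CH:9][C@@H:4](Br)[CH2:6]1`. Inside the diene, C2-C9 rises to a double bond, while C2-C3 and C4-C9 drop to single bonds, as does C5-C6 in the dienophile. The transition state we discuss is the endo one, with a ring of six reacting atoms.

How high a climb would one expect from the structures alone? The forecaster reasoned that the aldehyde group pulls electrons out of the dienophile and that this should speed the addition. It thought that the bromine would change the reactivity of the diene only mildly. The forecaster argued that the endo arrangement should help a little, and it expected the bromine to cost a little. The reaction energy should be strongly negative, the forecaster reasoned, since two pi bonds are traded for two sigma bonds.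

Before any energy goes on the board we fix our convention: the level is ωB97M-V/def2-TZVP//B3LYP-D3(BJ)/def2-SVP in the gas phase and the energies are given in electronic energy, unless something else is named; a barrier is counted from the separated molecules. For this saddle point the calculation gives a barrier in electronic energy above the separated molecules at ωB97M-V/def2-TZVP//B3LYP-D3(BJ)/def2-SVP in the gas phase that comes to 17.4 kcal/mol. On the height of the climb, the blind forecast of 17.0 kcal/mol for the barrier in electronic energy above the separated molecules at ωB97M-V/def2-TZVP//B3LYP-D3(BJ)/def2-SVP in the gas phase lies 0.4 kcal/mol under the calculated value and counts as a hit. The blind forecast of -40.0 kcal/mol for the reaction energy in electronic energy between the separate, relaxed molecules of the two sides at ωB97M-V/def2-TZVP//B3LYP-D3(BJ)/def2-SVP in the gas phase lies 6.8 kcal/mol over the calculated value.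

Now we walk through the kinds of energy. As the opening move on that ladder, going from electronic energy to electronic energy with zero-point energy at B3LYP-D3(BJ)/def2-SVP in the gas phase raises the barrier, counted from the separated molecules, by 2.1 kcal/mol. For the enthalpy, going from electronic energy to enthalpy at B3LYP-D3(BJ)/def2-SVP in the gas phase raises the barrier, counted from the separated molecules, by 1.1 kcal/mol. The free energy of activation is the difference in free energy between the transition state and the chosen starting point, with the thermal and entropic terms of both included. In the harmonic treatment, going from electronic energy to free energy (harmonic, 1 atm) at B3LYP-D3(BJ)/def2-SVP in the gas phase raises the barrier, counted from the separated molecules, by 15.2 kcal/mol. With the low modes handled after Grimme and the other standard state, we find a barrier in free energy (low modes after Grimme, 1 M) above the separated molecules at ωB97M-V/def2-TZVP//B3LYP-D3(BJ)/def2-SVP in the gas phase that comes to 31.1 kcal/mol.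

What remains is the question from where we count. The two partners can form a complex on the way, and from that zero the computed result is a barrier in electronic energy above the complex of the two partners at ωB97M-V/def2-TZVP//B3LYP-D3(BJ)/def2-SVP in the gas phase that comes to 17.4 kcal/mol.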